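Which bonds are made and lost in the step `CO[C:2](=[CH2:7])/[CH:3]=[CH:4]/C.C[C:1]#[C:5]C#N>>CO[C:2]1=[CH:3][C@@H:4](C)[C:5](C#N)=[C:1](C)[CH2:7]1`, and what sits at its reacting atoms?

The step drawn here, read from left to right, is a Diels-Alder reaction with an alkyne as the dienophile.

C2 of the diene `[CH2:7]=[C:2](/[CH:3]=[CH:4]/C)OC` carries a methoxy group, and C3 next to it carries one hydrogen. C4, at one end of the diene, bears a methyl group and a hydrogen, while C7, at the other end, is a methylene end. In the alkyne `C[C:1]#[C:5]C#N`, C1 bears a methyl group and C5 bears a cyano group, and the triple bond C1-C5 joins these two carbons. The product `CO[C:2]1=[CH:3][C@@H:4](C)[C:5](C#N)=[C:1](C)[CH2:7]1` has one ring of six carbons, running C7, C2, C3, C4, C5, C1 and back to C7. Two bonds form: C7-C1 joins the methylene end to the alkyne carbon with the methyl group, and C4-C5 joins the methyl-bearing end of the diene to the alkyne carbon with the cyano group. No bond is lost altogether. C7-C2 drops to a single bond, C3-C4 drops to a single bond, C1-C5 drops to a double bond, and C2-C3 rises to a double bond. C4 is a stereocentre in the product, drawn with one configuration.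

Each reaction energy is taken between the separate, relaxed molecules of the two sides; both levels are run on one set of geometries, from B3LYP-D3(BJ)/def2-SVP; electronic energies in the gas phase are used throughout. For this step the calculation gives a reaction energy of -59.8 kcal/mol at M06-2X/def2-TZVP and of -63.6 kcal/mol at ωB97M-V/def2-TZVP; the shift is -3.8 kcal/mol. For this class (393 counted steps), the median shift is -3.6 kcal/mol and eight of ten fall between -4.7 kcal/mol and -2.4 kcal/mol; among those counted, this step lies inside that span. With a further step of this class in hand, the estimate of the reaction energy at ωB97M-V/def2-TZVP is the value at M06-2X/def2-TZVP less 3.6 kcal/mol, allowing 1.2 kcal/mol, as far as that span reaches from the median; that margin is on the change of level alone. Worked on this step, -59.8 kcal/mol less 3.6 kcal/mol makes -63.4 kcal/mol; at ωB97M-V/def2-TZVP the calculation gives -63.6 kcal/mol, a gap of 0.2 kcal/mol, inside the margin; taken over unchanged, the value at M06-2X/def2-TZVP would lie 3.8 kcal/mol from the one at ωB97M-V/def2-TZVP.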